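`C[Si](C)(C)C/C=[C:7]1\[CH2:1][C:6](=O)[O:3]1`

Notes to self, groups first: a trimethylsilylmethyl group sits on the alkene carbon double-bonded to C7, C7 also holds O3, and C6, bonded to O3, is a carbonyl carbon, as drawn in `C[Si](C)(C)C/C=[C:7]1\[CH2:1][C:6](=O)[O:3]1>>C[Si](C)(C)CC=[C:7]=[CH2:1].O=[C:6]=[O:3]`. The step drawn here, read from left to right, is a loss of carbon dioxide from a 4-alkylidene beta-lactone to an allene.

The left side is one molecule, a lactone whose ring has four atoms. In that ring O3 is bonded to C7 and C6, C6 to C1, and C1 to C7. The double bond at C7 lies outside the ring. C1 is a methylene with two hydrogens, and C6 bears the carbonyl oxygen, also outside the ring.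

The right side is two molecules. One is the allene: C1 is its terminal methylene, and C7 is the central carbon, double-bonded to C1 and to the carbon carrying the trimethylsilylmethyl group. The other is carbon dioxide, made of C6, O3 and the carbonyl oxygen.

Two ring bonds break: C1-C6 is lost, and O3-C7 is lost. No bond joins a pair of atoms that was unbonded on the left. C1-C7 rises to a double bond. C6-O3 rises to a double bond as well.

Each reaction energy is taken between the separate, relaxed molecules of the two sides; both levels are run on one set of geometries, from B3LYP-D3(BJ)/def2-SVP; all energies are electronic energies in the gas phase. The reaction energy of this step is 1.4 kcal/mol at B3LYP-D3(BJ)/def2-SVP, -4.4 kcal/mol at B3LYP-D3(BJ)/def2-TZVP: the reaction energy shifts by -5.8 kcal/mol; the two levels give the reaction energy opposite signs. Within the class, over 60 counted steps, the median shift is -6.2 kcal/mol and eight of ten fall between -7.3 kcal/mol and -5.8 kcal/mol; this step is among those counted and lies at the upper end of that span. For a further step in this class, take 6.2 kcal/mol off the value at B3LYP-D3(BJ)/def2-SVP, and the result estimates that step's reaction energy at B3LYP-D3(BJ)/def2-TZVP, give or take 1.1 kcal/mol (how far that span reaches from its median); what the margin covers is the shift's spread among the counted steps, not the error of either level. Applied to this step, the rule turns 1.4 kcal/mol into -4.8 kcal/mol (less 6.2 kcal/mol), against -4.4 kcal/mol at B3LYP-D3(BJ)/def2-TZVP; the two values lie 0.4 kcal/mol apart, inside the margin.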